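`CC(C)=C(C)C[CH:4]=[O:2].[H][H]`

The ring of four atoms in which the bonds change at the saddle point, C4, O2, Ha and Hb, belongs to this reaction: `CC(C)=C(C)C[CH:4]=[O:2].[H][H]>>CC(C)=C(C)C[CH2:4][OH:2]`. A carbon-hydrogen bond forms, a hydrogen-oxygen bond forms, a hydrogen-hydrogen bond breaks and a carbon-oxygen double bond becomes a single bond: this step and the other members of its class, steps that start from two molecules, taken from a public data set and computed anew, share this pattern of bonds. Of a structure only the changing bonds, and which of them have an atom in common, decide on membership; 9 non-hydrogen atoms is the largest member's size.

The first molecule, `CC(C)=C(C)C[CH:4]=[O:2]`, is an aldehyde with seven carbon atoms and one oxygen atom. Its carbonyl carbon, C4, bears one hydrogen atom and a methylene group and is doubly bonded to O2. O2 is bonded to C4 alone and bears no hydrogen. The methylene group links C4 to a carbon-carbon double bond that carries three methyl groups: one on the carbon joined to the methylene group, two on the other carbon. The second molecule, `[H][H]`, is dihydrogen: two atoms, Hb and Ha, joined by a single bond, with no other substituent. Both molecules are neutral as drawn, and no atom in them carries a formal charge. In the step, Ha-Hb breaks. Hb is taken up at carbon, where the new bond C4-Hb forms, and Ha is taken up at oxygen, where the new bond O2-Ha forms. C4-O2 drops to a single bond. The product, `CC(C)=C(C)C[CH2:4][OH:2]`, is a primary alcohol: C4 now bears two hydrogen atoms, and O2 is the oxygen of a hydroxyl group.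

In this class two molecules meet at the saddle point; level, geometries and harmonic frequencies: B3LYP-D3(BJ)/def2-SVP; ideal gases, 298.15 K, 1 atm each; barriers count from the separated molecules. A free energy of activation holds more than the electronic barrier: the changes in zero-point energy and thermal enthalpy, and the entropy change times minus the temperature. This step's barrier is 66.1 kcal/mol in electronic energy and 76.3 kcal/mol in free energy: a correction of +10.2 kcal/mol. +9.0 kcal/mol is the entropy term by itself: where two molecules moved and turned freely, one unit does so at the saddle point, and the rest has become vibration. Over 44 counted steps of the class: a median correction of +8.9 kcal/mol, +8.0 kcal/mol to +10.2 kcal/mol for four in five; this step's correction lies at the upper end of that range. With 8.9 kcal/mol added, the electronic barrier met the barrier in free energy within 1.3 kcal/mol in at least four of five counted steps; the same serves for a further step of the class. The rule's answer for this step is 75.0 kcal/mol, the calculated barrier 76.3 kcal/mol; they part by 1.3 kcal/mol: inside the margin.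

How often such an estimate holds was counted on some computed cases of the class; for further cases it may hold less often.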